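In methyl diazoacetate, `COC(=O)[CH:3]=[N+:7]=[N-:1]`, the reacting carbon C3 carries one hydrogen and a methyl ester group, whose carbonyl carbon is bonded directly to C3. C3 is doubly bonded to the central nitrogen N7, which carries a formal positive charge. N7 is in turn doubly bonded to the terminal nitrogen N1, which carries a formal negative charge. The other partner is the alkene `CC[C:2](C)=[CH2:8]`. Its carbon C8 is a methylene end with two hydrogens. Its carbon C2 bears a methyl group and an ethyl group, and it carries no hydrogen.

In the reaction, the two ends of the chain C3, N7, N1 attach to the two alkene carbons. C3-C2 forms between the carbon bearing the ester group and the carbon bearing the methyl and ethyl groups, and N1-C8 forms between the terminal nitrogen and the methylene end. In the same step, C3-N7 drops to a single bond and C2-C8 drops to a single bond. The reacting atoms C3, N7, N1, C8 and C2 form a ring of five atoms at the transition state.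

The product is `CC[C@:2]1(C)[C@H:3](C(=O)OC)[N:7]=[N:1][CH2:8]1`, a five-membered ring of three carbons and two nitrogens, with no formal charges. Going round the ring, C2 is bonded to C3, C3 to N7, N7 to N1 by a double bond, N1 to C8, and C8 back to C2. C3 keeps its hydrogen and its ester group. C2 keeps its methyl and ethyl groups and is now a quaternary ring carbon. C8 is a ring methylene group between C2 and N1. The ester group therefore stands on the ring carbon next to the one bearing the methyl and ethyl groups, and C2 and C3 are both stereocentres as drawn.

A card of this reaction's class is counted over 55 reactions that we have computed ourselves, each with a path that joins its two ends; each is, as drawn, a 1,3-dipolar cycloaddition of a diazo compound to an alkene; all of them are computed here along the path that bonds the substituted carbon of the alkene to the carbon end of the dipole, pair a diazo compound with a 1,1-disubstituted alkene, and vary in the group on the diazo carbon and in the second group on the carbon that bears a methyl group. At ωB97M-V/def2-TZVP//B3LYP-D3(BJ)/def2-SVP in the gas phase, all energies are electronic; a barrier counts from the separated molecules. Eight of ten barriers of the card lie between 13.5 kcal/mol and 24.3 kcal/mol; the median is 18.8 kcal/mol. As an estimate for a member left out, the median of the others has a mean absolute error of 3.3 kcal/mol; for 47% of the members it lies within two kcal/mol. Made without this reaction, the estimate is 18.7 kcal/mol. Its calculated barrier is 21.9 kcal/mol. Against the card's middle eight tenths this barrier lies inside the span. The estimate missed by 3.2 kcal/mol, too low; that is about as large as the card's mean error of 3.3 kcal/mol. At the saddle point, C3-C2: between 2.23 Å and 2.31 Å in eight of ten of the card's reactions, 2.27 Å by the card's estimate, 2.27 Å in the calculation; N1-C8: between 2.04 Å and 2.27 Å in eight of ten of the card's reactions, 2.12 Å by the card's estimate, 2.13 Å in the calculation. The saddle point is early, judged by how far the bond changes have come.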